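Every bond stays put across this step, and the two ends share a single drawing: `c1(Cl)c([C@H](C)[NH:7]C([N:4]([CH:9]2[CH2:2][CH2:3][N:6]([C@H:5]3c4ccc(cc4CC3)-c3ncnc(c3)C)[CH2:8][CH2:1]2)CC)=O)ccc(c1Cl)C#CC1CC1`. The ethyl group and the urea on N4, the indane on N6 with its methylpyrimidine, the dichlorophenyl ring with its cyclopropylethynyl arm, and the stereocentres all carry over unchanged.

What happens here is a piperidine ring passing out of its chair. The ring in question is the six-membered one, C2-C3-N6-C8-C1-C9, closed by the bond from C9 back to C2. OrbMol v2 (a neural network potential) supplied both geometries and energies. The ring carries its substituents at opposite ends: N6 holds C5, the indane carbon, and C9 holds N4, the urea nitrogen that also bears the ethyl group. The other urea nitrogen carries H7 and the stereocentre with the methyl group and the aryl ring, and a chain through the carbonyl, N4 and C9 links that nitrogen to the ring. Everything outside the ring rides along as cargo, and the folding happens in those ring atoms.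

The drawing leaves the shape open. Which way do C5 and N4 point at the start? Where does the ring go from there? Does H7 swing toward N6 on the way? Does N6 change its own geometry, and how deep does the pucker run?

The chair is the one in which C5 on N6 is equatorial and N4 on C9 is equatorial. The ring begins as a chair and finishes as a twist-boat. The contact H7···N6 goes from 3.7 Å through 2.5 Å in the transition state to 1.9 Å. The total of the bond angles around N6 moves from about 340° through 336° in the transition structure to about 340°. The total pucker of the ring goes from 0.58 Å in the chair to 0.57 Å at the saddle point and to 0.75 Å in the twist-boat.

The potential was built to copy ωB97M-V with def2-TZVPD. Now the cost: how much energy does this fold take?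

Gas-phase electronic energy is meant, measured from the starting minimum, where nothing else is named. The path crosses a saddle point 8.1 kcal/mol above the start in electronic energy, and the same step carries a barrier of 9.2 kcal/mol in free energy at 298 K, low modes after Grimme. The path began from one initial conformer. The end lies 3.2 kcal/mol above the start in electronic energy. The free energy of the step at 298 K comes to 4.7 kcal/mol. The twist-boat sits behind a barrier of 4.9 kcal/mol in electronic energy for the way back. This is the first leg of a ring inversion; the way on to the other chair was not computed.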